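Let us begin at the reactant end of the path, with every bond still as it is drawn. You have `C=[C:7]([OH:1])/[C:8](N)=[C:2](/C)O` in front of you. Find O1: it is the oxygen of a hydroxyl group, and it sits on C7. C7 also carries a terminal methylene group by a double bond and is joined to C8. C8 bears the amino group and is drawn with a double bond to C2. C2 holds a methyl group and a hydroxyl group of its own.

Now look at the product, `C=[C:7]=[C:8](N)[C:2](C)(O)[OH:1]`. Where has O1 gone? It now sits on C2, beside the hydroxyl group that was there already. The whole change reads `C=[C:7]([OH:1])/[C:8](N)=[C:2](/C)O>>C=[C:7]=[C:8](N)[C:2](C)(O)[OH:1]`.

Go through the bonds one at a time. C2-O1 forms. C7-O1 breaks. C8-C2 drops to a single bond. C8-C7 rises to a double bond. Trace the reacting atoms round, O1 to C7 to C8 to C2 and back to O1: at the transition state they form a ring of four atoms.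

What is open, then? How high does the energy stand at each end of the stretch in which the bonds change? Where along that stretch does the transition state lie? How high is the barrier? And does the path pause anywhere on the way?

Two conventions are needed for what comes next. For everything that concerns the state of a bond, the bond orders are of Wiberg's kind, in the IAO basis. For the energies, barriers are counted from the minimum at the reactant end of the path; unless something else is named they are given in electronic energy, in the gas phase, at B3LYP-D3(BJ)/def2-SVP.

Start with the two bonds to O1, and keep your eye on both distances at once. 3% into the stretch of the path in which the bonds change, the electronic energy at B3LYP-D3(BJ)/def2-SVP in the gas phase stands at 54.0 kcal/mol above the minimum at the reactant end of the path; C2-O1 is 2.21 Å long (bond order 0.07), C7-O1 is 1.41 Å long (0.97).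

Where does the top of the path lie? In the calculation, the transition state comes at 52% of the stretch of the path in which the bonds change. You can also ask how that position looks when it is read from the bonds themselves: judged by how far the bond changes have come, the transition state is central.

How far has each of the two bonds to O1 come, and where on the stretch? For the bond that is made, C2-O1 is half changed at 40% of the stretch of the path in which the bonds change. For the bond that is given up, C7-O1 is half changed at 57% of that stretch.

Is there a stop along the way, a minimum between the two ends? The computed answer is that the path runs in one stage.

Now the height. The top of the path corresponds to a 75.6 kcal/mol barrier in electronic energy above the minimum at the reactant end of the path at B3LYP-D3(BJ)/def2-SVP in the gas phase. Taking the same geometries to the second level, you obtain a 71.5 kcal/mol barrier in electronic energy above the minimum at the reactant end of the path at ωB97M-V/def2-TZVP//B3LYP-D3(BJ)/def2-SVP in the gas phase.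

That leaves the far end of the stretch. Look once again at O1 and its distances to C2 and to C7, and at where the energy stands. 100% into the stretch of the path in which the bonds change, the electronic energy at B3LYP-D3(BJ)/def2-SVP in the gas phase stands at 40.4 kcal/mol above the minimum at the reactant end of the path; C2-O1 is 1.44 Å long (bond order 0.91), C7-O1 is 2.25 Å long (0.03).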